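`C[B:6](C)[CH2:3]/[CH:7]=[CH:1]/F`

Start with what sits where in the reactant. Boron B6 carries two methyl groups and is bound to the methylene carbon C3. C3 is joined to C7, and C7 is double-bonded to C1, the carbon that carries the fluorine. The step as drawn is `C[B:6](C)[CH2:3]/[CH:7]=[CH:1]/F>>C[B:6](C)[C@H:1](F)[CH:7]=[CH2:3]`. The step drawn here, read from left to right, is a 1,3-borotropic shift of an allylboron compound. B6-C1 forms and B6-C3 breaks, while C3-C7 rises to a double bond and C7-C1 drops to a single bond. In the product, C1 carries both fluorine and boron, and the alkene ends in a methylene group.

How hard should that move be? The forecaster reasoned that the empty orbital on boron could reach C1 while boron was still bound to C3. It expected this to keep the barrier below that of the same shift in a hydrocarbon. The forecaster judged that the two methyl groups would push the barrier up slightly. It argued that fluorine should matter more, since it would pull density from C1 and make that carbon a poorer partner for boron. Fluorine lone pairs were expected to give part of this back in the later stretch of the path.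

On the energy balance, the forecaster thought that losing the more substituted alkene should cost something. A fluorine on an alkene carbon was also expected to favour the reactant slightly. Donation from fluorine to boron in the product was mistakenly expected to return some stabilisation; the saturated carbon C1 separates the two atoms, so they are not conjugated. The forecaster concluded that the step should be close to thermoneutral and slightly uphill.

Now for the numbers. The level is ωB97M-V/def2-TZVP//B3LYP-D3(BJ)/def2-SVP in the gas phase and the energies are given in electronic energy, unless something else is named; a barrier is counted from the reactant at its lowest located minimum. For this shift the calculation finds a barrier in electronic energy above the reactant at its lowest located minimum at ωB97M-V/def2-TZVP//B3LYP-D3(BJ)/def2-SVP in the gas phase that comes to 16.3 kcal/mol. The blind forecast of 18.0 kcal/mol for the barrier in electronic energy above the reactant at its lowest located minimum at ωB97M-V/def2-TZVP//B3LYP-D3(BJ)/def2-SVP in the gas phase lies 1.7 kcal/mol over the calculated value and counts as a hit.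

That same saddle point can be quoted in other kinds of energy. First comes a barrier in electronic energy with zero-point energy above the reactant at its lowest located minimum at ωB97M-V/def2-TZVP//B3LYP-D3(BJ)/def2-SVP in the gas phase that comes to 17.4 kcal/mol. Next stands a barrier in enthalpy above the reactant at its lowest located minimum at ωB97M-V/def2-TZVP//B3LYP-D3(BJ)/def2-SVP in the gas phase that comes to 16.4 kcal/mol. The free energy of activation is the free-energy difference between the saddle point and the reactant, the quantity that sets the rate of a step. The harmonic treatment yields a barrier in free energy (harmonic, 1 atm) above the reactant at its lowest located minimum at ωB97M-V/def2-TZVP//B3LYP-D3(BJ)/def2-SVP in the gas phase that comes to 19.8 kcal/mol. The treatment of the low modes brings a barrier in free energy (low modes after Grimme, 1 atm) above the reactant at its lowest located minimum at ωB97M-V/def2-TZVP//B3LYP-D3(BJ)/def2-SVP in the gas phase that comes to 18.9 kcal/mol. The other standard state has a barrier in free energy (harmonic, 1 M) above the reactant at its lowest located minimum at ωB97M-V/def2-TZVP//B3LYP-D3(BJ)/def2-SVP in the gas phase that comes to 19.8 kcal/mol. Its low-mode counterpart is a barrier in free energy (low modes after Grimme, 1 M) above the reactant at its lowest located minimum at ωB97M-V/def2-TZVP//B3LYP-D3(BJ)/def2-SVP in the gas phase that comes to 18.9 kcal/mol.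

The method can be changed too, while the structures stay untouched. With the saddle point and the minima on both sides kept as optimised at B3LYP-D3(BJ)/def2-SVP, the barrier in electronic energy above the reactant at its lowest located minimum in the gas phase comes to 17.7 kcal/mol at B3LYP-D3(BJ)/def2-SVP, 19.9 kcal/mol at B3LYP-D3(BJ)/def2-TZVP, 14.8 kcal/mol at M06-2X/def2-TZVP, 14.3 kcal/mol at PBE0-D3(BJ)/def2-TZVP and 16.3 kcal/mol at ωB97M-V/def2-TZVP. Staying with the same functional, set against B3LYP-D3(BJ)/def2-SVP, B3LYP-D3(BJ)/def2-TZVP//B3LYP-D3(BJ)/def2-SVP raises the barrier, counted from the reactant at its lowest located minimum, by 2.2 kcal/mol, both in electronic energy in the gas phase. Changing the functional as well, set against B3LYP-D3(BJ)/def2-SVP, M06-2X/def2-TZVP//B3LYP-D3(BJ)/def2-SVP lowers the barrier, counted from the reactant at its lowest located minimum, by 2.9 kcal/mol, both in electronic energy in the gas phase. Likewise, set against B3LYP-D3(BJ)/def2-SVP, PBE0-D3(BJ)/def2-TZVP//B3LYP-D3(BJ)/def2-SVP lowers the barrier, counted from the reactant at its lowest located minimum, by 3.4 kcal/mol, both in electronic energy in the gas phase.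

That leaves where the step ends up. The path has a reaction energy of 1.7 kcal/mol in electronic energy between the minima at the two ends of the path at ωB97M-V/def2-TZVP//B3LYP-D3(BJ)/def2-SVP in the gas phase. It also has a reaction energy of 2.5 kcal/mol in electronic energy between the minima at the two ends of the path at B3LYP-D3(BJ)/def2-SVP in the gas phase. The two sides show a reaction energy of 1.0 kcal/mol in electronic energy between the separate, relaxed molecules of the two sides at ωB97M-V/def2-TZVP//B3LYP-D3(BJ)/def2-SVP in the gas phase. The blind forecast of 2.0 kcal/mol for the reaction energy in electronic energy between the separate, relaxed molecules of the two sides at ωB97M-V/def2-TZVP//B3LYP-D3(BJ)/def2-SVP in the gas phase lies 1.0 kcal/mol over the calculated value and counts as a hit.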